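`CC[c:3]1o[cH:2][cH:5][cH:6]1.O=C[CH:8]=[CH2:7]`

Let us start with the ring of six reacting atoms at the saddle point: C3, C6, C5 and C2 from the furan, C7 and C8 from the enal. We draw the furan as `CC[c:3]1o[cH:2][cH:5][cH:6]1`, with its ethyl group on C3, and the enal as `O=C[CH:8]=[CH2:7]`, with the aldehyde group on C8.

Reading the drawn structures, two bonds form: C3-C8 closes at the carbon that bears the ethyl group, and C2-C7 closes at the methylene end of the enal. Inside the furan, C6-C5 rises to a double bond, while C3-C6 drops to a single bond and C5-C2 drops to a single bond. In the enal, C8-C7 drops to a single bond. What we obtain is the oxygen-bridged bicycle `CC[C@:3]12O[C@H:2]([CH:5]=[CH:6]1)[CH2:7][C@H:8]2C=O`. The saddle point that the calculation located is the exo one, with the enal s-cis.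

Now we need an energy, and with it a convention: barriers are counted from the separated molecules; unless something else is named they are given in electronic energy, in the gas phase, at B3LYP-D3(BJ)/def2-SVP. How high does this saddle point lie, and where does the product come out? The optimised structures yield a barrier of 12.5 kcal/mol in electronic energy above the separated molecules at B3LYP-D3(BJ)/def2-SVP in the gas phase. For the product we write down a reaction energy in electronic energy between the separate, relaxed molecules of the two sides at B3LYP-D3(BJ)/def2-SVP in the gas phase that comes to -8.5 kcal/mol.

What do other levels say when all these optimised structures are kept as they are? We take them one at a time. As single points, the next level on our board has a barrier of 15.6 kcal/mol in electronic energy above the separated molecules at M06-2X/6-311+G(d,p)//B3LYP-D3(BJ)/def2-SVP in the gas phase. Set against the geometry's own level, in electronic energy in the gas phase, the change from B3LYP-D3(BJ)/def2-SVP to M06-2X/6-311+G(d,p)//B3LYP-D3(BJ)/def2-SVP raises the barrier, counted from the separated molecules, by 3.1 kcal/mol. Beside it we note a reaction energy in electronic energy between the separate, relaxed molecules of the two sides at M06-2X/6-311+G(d,p)//B3LYP-D3(BJ)/def2-SVP in the gas phase that comes to -12.6 kcal/mol.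

Then the third level. Here we find a barrier of 9.2 kcal/mol in electronic energy above the separated molecules at PBE0-D3(BJ)/def2-SVP//B3LYP-D3(BJ)/def2-SVP in the gas phase, and for the product a reaction energy in electronic energy between the separate, relaxed molecules of the two sides at PBE0-D3(BJ)/def2-SVP//B3LYP-D3(BJ)/def2-SVP in the gas phase that comes to -17.5 kcal/mol. Against our starting level, in electronic energy in the gas phase, the change from B3LYP-D3(BJ)/def2-SVP to PBE0-D3(BJ)/def2-SVP//B3LYP-D3(BJ)/def2-SVP lowers the barrier, counted from the separated molecules, by 3.3 kcal/mol.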